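How high is the barrier of the step `CS/[CH:4]=[CH:3]/[CH:8]=[CH2:5].O=[N+]([O-])[C:7]#[C:2]C(F)(F)F>>CS[C@@H:4]1[CH:3]=[CH:8][CH2:5][C:7]([N+](=O)[O-])=[C:2]1C(F)(F)F`, and what does that number depend on?

The methylthio group sits on C4, one end of the chain of four carbons, and the other end, C5, is a bare methylene end. On the alkyne, C7 carries the nitro group and C2 carries the trifluoromethyl group. Two bonds form, C5-C7 and C4-C2, and a ring of six atoms closes. In the product C8-C3 rises to a double bond, while C5-C8 and C3-C4 each drop to a single bond and C2-C7 drops from a triple to a double bond. The step drawn here, read from left to right, is a Diels-Alder reaction with an alkyne as the dienophile.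

The forecaster reasoned that the sulfur lone pair would feed the diene and that the nitro and trifluoromethyl groups would make the alkyne strongly electron poor. It concluded that this pairing should make the cycloaddition easy. The forecaster judged that joining C4 to C2 would run somewhat against the natural polarization and would add to the cost. The forecaster reasoned that trading two pi bonds for two sigma bonds should make the reaction energy strongly negative. It reasoned that an alkyne should release more heat than an alkene.

For the energies that now follow, the level is ωB97M-V/def2-TZVP//B3LYP-D3(BJ)/def2-SVP in the gas phase, the energies are given in electronic energy and a barrier is counted from the separated molecules, unless something else is named. The calculation arrives at a barrier of 6.7 kcal/mol at ωB97M-V/def2-TZVP//B3LYP-D3(BJ)/def2-SVP in the gas phase, in electronic energy, above the separated molecules. The blind forecast of 19.0 kcal/mol for the barrier in electronic energy above the separated molecules at ωB97M-V/def2-TZVP//B3LYP-D3(BJ)/def2-SVP in the gas phase turned out 12.3 kcal/mol too high.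

The same saddle point can be quoted in other kinds of energy. With zero-point energy comes a barrier of 8.2 kcal/mol at ωB97M-V/def2-TZVP//B3LYP-D3(BJ)/def2-SVP in the gas phase, in electronic energy with zero-point energy, above the separated molecules. Enthalpy then gives a barrier of 7.5 kcal/mol at ωB97M-V/def2-TZVP//B3LYP-D3(BJ)/def2-SVP in the gas phase, in enthalpy, above the separated molecules.

The activation quantity that governs the rate of a step is the difference between the saddle point and the starting point of the count at a given temperature and pressure. The harmonic treatment yields a barrier of 23.1 kcal/mol at ωB97M-V/def2-TZVP//B3LYP-D3(BJ)/def2-SVP in the gas phase, in free energy (harmonic, 1 atm), above the separated molecules. Handling the low modes after Grimme yields a barrier of 23.2 kcal/mol at ωB97M-V/def2-TZVP//B3LYP-D3(BJ)/def2-SVP in the gas phase, in free energy (low modes after Grimme, 1 atm), above the separated molecules. The molar standard state brings a barrier of 21.2 kcal/mol at ωB97M-V/def2-TZVP//B3LYP-D3(BJ)/def2-SVP in the gas phase, in free energy (harmonic, 1 M), above the separated molecules and a barrier of 21.3 kcal/mol at ωB97M-V/def2-TZVP//B3LYP-D3(BJ)/def2-SVP in the gas phase, in free energy (low modes after Grimme, 1 M), above the separated molecules.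

The starting point is a choice as well. The two partners also meet in a complex at the reactant end of the path, and this minimum is a zero of its own. The climb from it comes to a barrier of 11.5 kcal/mol at ωB97M-V/def2-TZVP//B3LYP-D3(BJ)/def2-SVP in the gas phase, in electronic energy, above the complex of the two partners. In free energy the climb from this minimum is a barrier of 13.6 kcal/mol at ωB97M-V/def2-TZVP//B3LYP-D3(BJ)/def2-SVP in the gas phase, in free energy (low modes after Grimme, 1 atm), above the complex of the two partners.

Where does the step lead? The path closes with a -81.0 kcal/mol reaction energy at ωB97M-V/def2-TZVP//B3LYP-D3(BJ)/def2-SVP in the gas phase, in electronic energy, between the minima at the two ends of the path. The geometry's own functional shows a -79.8 kcal/mol reaction energy at B3LYP-D3(BJ)/def2-SVP in the gas phase, in electronic energy, between the minima at the two ends of the path. The two sides also show a -85.8 kcal/mol reaction energy at ωB97M-V/def2-TZVP//B3LYP-D3(BJ)/def2-SVP in the gas phase, in electronic energy, between the separate, relaxed molecules of the two sides. The blind forecast of -52.0 kcal/mol for the reaction energy in electronic energy between the separate, relaxed molecules of the two sides at ωB97M-V/def2-TZVP//B3LYP-D3(BJ)/def2-SVP in the gas phase turned out 33.8 kcal/mol too high.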